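Let us write the step on the board and take it slowly: `O=[N+]([O-])c1ccc([N:5]=[N+:4]=[N-:8])cc1.N#CC[CH:7]=[CH2:9]>>N#CC[C@H:7]1[N:5](c2ccc([N+](=O)[O-])cc2)[N:4]=[N:8][CH2:9]1`. The forecaster thought that the nitro group on the aryl ring would pull electron density out of the azide. As drawn, from left to right, this step is a 1,3-dipolar cycloaddition of an azide to an alkene. Partner A is `[N-:8]=[N+:4]=[N:5]c1ccc([N+](=O)[O-])cc1`, which bears N4, N5 and N8, and partner B is `[CH2:9]=[CH:7]CC#N`, which bears C7 and C9.

Let us read the labels off the drawing. N5 carries the aryl ring, N4 is the middle nitrogen of the chain, and N8 is its terminal nitrogen. The nitro group stands para to N5 on that ring. C7 carries the cyanomethyl group, and C9 is the terminal methylene carbon of the alkene. Two bonds form, N5-C7 and N8-C9, so a five-membered ring closes. C7-C9 and N5-N4 each drop to a single bond. In the product the three nitrogens lie side by side in the ring, with N5 still carrying its aryl ring and N8 joined to C9. The cyano group and the nitro group stay as drawn on both sides.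

Now we go back to that opening thought and follow it along. The forecaster reasoned that the alkene would then donate into the azide. It reasoned that N8 should carry the larger coefficient in the accepting orbital, and that C9 should be the more accessible end. The forecaster inferred that N8-C9 should be the tighter of the two new bonds. The forecaster judged that N5-C7 would stay appreciably longer, since it would join the two substituted atoms. The forecaster thought that the cyanomethyl group would do little to tune the alkene, since it would act through one saturated carbon. The forecaster concluded that the barrier should be that of an essentially unactivated alkene. The forecaster judged that the transition state would be central, because both new bonds would already be clearly engaged and the alkene would be partly pyramidalized.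

Let us turn to the calculation. What follows is free energy (harmonic, 1 atm) at ωB97M-V/def2-TZVP on geometries from B3LYP-D3(BJ)/def2-SVP in the gas phase, with each barrier counted from the complex of the two partners, wherever nothing else is named. We begin with the outline of the path. The path runs in one stage. For its two ends we write down a reaction energy of -17.3 kcal/mol at ωB97M-V/def2-TZVP//B3LYP-D3(BJ)/def2-SVP in the gas phase, in free energy (harmonic, 1 atm), between the minima at the two ends of the path.

What does it take to bring each molecule to its transition-state shape? Partner A asks for 23.0 kcal/mol of electronic energy to distort partner A into its transition-state shape at B3LYP-D3(BJ)/def2-SVP in the gas phase. Partner B asks for 8.4 kcal/mol of electronic energy to distort partner B into its transition-state shape at B3LYP-D3(BJ)/def2-SVP in the gas phase. Beside these two entries we put an electronic interaction energy of -19.5 kcal/mol between the two distorted partners at the transition state at B3LYP-D3(BJ)/def2-SVP in the gas phase. Next come the frontier orbitals. The gap from the HOMO of partner A to the LUMO of partner B at B3LYP-D3(BJ)/def2-SVP, 6.9 eV, is larger than the gap from the HOMO of partner B to the LUMO of partner A at B3LYP-D3(BJ)/def2-SVP, 5.0 eV.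

How high is the climb? For reference the board gets a barrier of 12.0 kcal/mol at B3LYP-D3(BJ)/def2-SVP in the gas phase, in electronic energy, above the separated molecules. The number we want for this step is a barrier of 27.6 kcal/mol at ωB97M-V/def2-TZVP//B3LYP-D3(BJ)/def2-SVP in the gas phase, in free energy (harmonic, 1 atm), above the complex of the two partners. The blind forecast of 26.0 kcal/mol for the barrier in free energy (harmonic, 1 atm) above the complex of the two partners at ωB97M-V/def2-TZVP//B3LYP-D3(BJ)/def2-SVP in the gas phase turned out 1.6 kcal/mol too low, which counts as a hit.

Now we look at the geometry of the reacting atoms. The optimised structure has N5-C7 measuring 2.18 Å at the transition state. The forecast of 2.32 Å for N5-C7 turned out 0.14 Å too long, which counts as a hit. The other new bond appears with N8-C9 measuring 2.06 Å. The forecast of 2.12 Å for N8-C9 turned out 0.06 Å too long, which counts as a hit. At the far end of the path we read N5-C7 measuring 1.46 Å at the product end of the path and N8-C9 measuring 1.48 Å.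

Lengths alone leave us wanting a second scale. The charges are IAO charges and the bond orders are of Wiberg's kind, in the IAO basis, at B3LYP-D3(BJ)/def2-SVP. The new bonds show a bond order of 0.31 for N5-C7 at the transition state and a bond order of 0.41 for N8-C9. The bonds already drawn in the two molecules carry a bond order of 1.36 for N5-N4, a bond order of 1.53 for C7-C9 and a bond order of 2.10 for N8-N4. On the atoms of the new bonds we can set charges side by side, starting with a charge of -0.26 e on N5 at the reactant end of the path and a charge of -0.19 e on N5 at the transition state. The carbon at the other end of that bond has a charge of -0.12 e on C7 at the reactant end of the path and a charge of -0.08 e on C7 at the transition state.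

How far along the path does this structure stand? N5-C7 stands at 32% of its change in bond order, and N8-C9 stands at 41% of its change in bond order. The two forming bonds have made 37% of their change in bond order on average. The blind forecast that the transition state would be central does not hold: the transition state is early.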